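Start with the groups, as you see them in `C[c:4]1[cH:8][c:3](C)[nH][c:7]1O>>C[C:4]1=[CH:8][C:3]2(C)N[C:7]12O`. C7 carries a hydroxyl group and sits next to the ring nitrogen, and C3 carries a methyl group and sits on the other side of that same nitrogen. C4, the neighbour of C7, carries the second methyl group, and C8, between C4 and C3, carries a hydrogen. The nitrogen carries its hydrogen on both sides of the arrow. This is a single step, from one molecule to one product. Its class: steps of two public data sets, computed anew, in which bonds between the same elements form, break and change their order in the same pattern.

What is the molecule on the left? It is a pyrrole, a five-membered ring of one nitrogen and four carbons, running from the nitrogen through C3, C8, C4 and C7 and back to the nitrogen. Write that ring with alternating bonds and you have a double bond between C7 and C4, another between C3 and C8, and a single bond between C4 and C8. And the molecule on the right? It is an isomer of the first: every atom is still there, and every hydrogen stays on the atom that held it.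

Which bonds change? C7 and C3 are the two carbons flanking the nitrogen, and C7-C3 closes across the ring as a new bond. C7-C4 drops to a single bond, C3-C8 drops to a single bond, and C4-C8 rises to a double bond.

What is new in the product? Two small rings share the C7-C3 bond: a three-membered ring of C3, the nitrogen and C7, and a four-membered ring of C3, C8, C4 and C7. C3 now bears its methyl group, the nitrogen, C8 and C7, and C7 bears its hydroxyl group, the nitrogen, C4 and C3.

Gas phase, electronic energies, barriers from the minimum at the reactant end of the path; the geometries come from B3LYP-D3(BJ)/def2-SVP. The barrier of this step: 97.4 kcal/mol at M06-2X/def2-TZVP; 96.3 kcal/mol at ωB97M-V/def2-TZVP; the move, -1.1 kcal/mol. That move has a median of -1.2 kcal/mol in its class (60 steps computed alike) and runs from -1.9 kcal/mol to -0.7 kcal/mol in eight of ten: this step lies inside that span. A next step of this class computed alike: its barrier at M06-2X/def2-TZVP plus the class's median, give or take 0.7 kcal/mol, is what to expect at ωB97M-V/def2-TZVP: it held in eight of ten or more of these steps. For this step too the sum came within the allowance: 96.2 kcal/mol, 0.1 kcal/mol from its barrier at ωB97M-V/def2-TZVP; taken as it is, the barrier at M06-2X/def2-TZVP misses that at ωB97M-V/def2-TZVP by 1.1 kcal/mol; this step is one of the 60 steps counted.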